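`Clc1ccccc1[C:1]#[N+:8][O-:9].C/[CH:4]=[CH:2]\C=O`

The ring in which the bonds change holds five atoms at the saddle point, C1, N8, O9, C4 and C2, in the reaction `Clc1ccccc1[C:1]#[N+:8][O-:9].C/[CH:4]=[CH:2]\C=O>>C[C@@H:4]1[O:9][N:8]=[C:1](c2ccccc2Cl)[C@@H:2]1C=O`. What do the structures demand? On the left, C1 carries the chlorinated benzene ring and is triply bonded to N8, which bears O9 with its negative charge. In the partner, C2 and C4 share a double bond; C4 carries a methyl group and C2 the aldehyde group. On the right, C1-C2 and O9-C4 are new bonds, and C2-C4 drops to a single bond. C1-N8 is drawn double in the product. As drawn, from left to right, this step is a 1,3-dipolar cycloaddition of a nitrile oxide to an alkene. The carbonyl group on C2 is s-trans at the saddle point: its oxygen lies on the side of its bond to C2 away from the double bond C2-C4.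

Where do the structures come from? The saddle point and the minima on both sides were optimised at B3LYP-D3(BJ)/def2-SVP, and every other level here is a single point on those structures. Two questions stay open. How high is the barrier at that level, and how much energy does the step release? And what does each other level assign to the same structures?

The setting, unless another is named: electronic energy, B3LYP-D3(BJ)/def2-SVP, the gas phase, with a barrier measured from the separated molecules. For the climb to the saddle point, the calculation gives a 7.2 kcal/mol barrier in electronic energy above the separated molecules at B3LYP-D3(BJ)/def2-SVP in the gas phase. The whole step comes to a -38.4 kcal/mol reaction energy in electronic energy between the separate, relaxed molecules of the two sides at B3LYP-D3(BJ)/def2-SVP in the gas phase.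

What does a second level say? The one to check now shares the basis set of the geometry's own level. The saddle point here carries a 15.8 kcal/mol barrier in electronic energy above the separated molecules at B3LYP/def2-SVP//B3LYP-D3(BJ)/def2-SVP in the gas phase. The step comes to a -29.1 kcal/mol reaction energy in electronic energy between the separate, relaxed molecules of the two sides at B3LYP/def2-SVP//B3LYP-D3(BJ)/def2-SVP in the gas phase. In electronic energy in the gas phase, the change from B3LYP-D3(BJ)/def2-SVP to B3LYP/def2-SVP//B3LYP-D3(BJ)/def2-SVP raises the barrier, counted from the separated molecules, by 8.6 kcal/mol.

Now both parts of the name change: another functional, another basis set. The calculation brings an 8.7 kcal/mol barrier in electronic energy above the separated molecules at PBE0-D3(BJ)/def2-TZVP//B3LYP-D3(BJ)/def2-SVP in the gas phase. For the whole step there stands a -41.7 kcal/mol reaction energy in electronic energy between the separate, relaxed molecules of the two sides at PBE0-D3(BJ)/def2-TZVP//B3LYP-D3(BJ)/def2-SVP in the gas phase. In electronic energy in the gas phase, the change from B3LYP-D3(BJ)/def2-SVP to PBE0-D3(BJ)/def2-TZVP//B3LYP-D3(BJ)/def2-SVP raises the barrier, counted from the separated molecules, by 1.5 kcal/mol.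

What of another functional on the original basis set? The saddle point now carries an 11.1 kcal/mol barrier in electronic energy above the separated molecules at ωB97X-D/def2-SVP//B3LYP-D3(BJ)/def2-SVP in the gas phase. The step comes to a -44.8 kcal/mol reaction energy in electronic energy between the separate, relaxed molecules of the two sides at ωB97X-D/def2-SVP//B3LYP-D3(BJ)/def2-SVP in the gas phase. In electronic energy in the gas phase, the change from B3LYP-D3(BJ)/def2-SVP to ωB97X-D/def2-SVP//B3LYP-D3(BJ)/def2-SVP raises the barrier, counted from the separated molecules, by 3.9 kcal/mol.

And if that functional stays and only the basis set is exchanged? Here the saddle point carries an 11.5 kcal/mol barrier in electronic energy above the separated molecules at ωB97X-D/6-311+G(d,p)//B3LYP-D3(BJ)/def2-SVP in the gas phase. The whole step stands at a -42.1 kcal/mol reaction energy in electronic energy between the separate, relaxed molecules of the two sides at ωB97X-D/6-311+G(d,p)//B3LYP-D3(BJ)/def2-SVP in the gas phase. In electronic energy in the gas phase, the change from B3LYP-D3(BJ)/def2-SVP to ωB97X-D/6-311+G(d,p)//B3LYP-D3(BJ)/def2-SVP raises the barrier, counted from the separated molecules, by 4.3 kcal/mol.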